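`C[c:7]1[n:10][n:1][cH:4][n:3][n:6]1.CC(C)(C)[C:5]#[CH:9]>>CC(C)(C)[C:5]1=[CH:9][C@@H:4]2[N:1]=[N:10][C@@:7]1(C)[N:6]=[N:3]2`

`C[c:7]1[n:10][n:1][cH:4][n:3][n:6]1.C[Si](C)(C)[C:5]#[CH:9]>>C[Si](C)(C)[C:5]1=[CH:9][C@@H:4]2[N:1]=[N:10][C@@:7]1(C)[N:6]=[N:3]2`

Each of the two reactions drawn here, read from left to right, is a Diels-Alder reaction of an azine with an alkyne.

The single change between the two structures is the group on C5 of the alkyne: the tert-butyl member carries a tert-butyl group there, the trimethylsilyl member a trimethylsilyl group, bonded through its silicon atom. That group stands directly on a reacting atom, C5, which gains a new bond in each reaction. The other alkyne carbon, C9, bears a hydrogen atom. Both members share the azine: a six-membered ring of C7, N10, N1, C4, N3 and N6, with a methyl group on C7 and a hydrogen atom on C4. In both reactions two bonds form, C7-C5 and C4-C9, which join the alkyne across the ring. C5-C9, a triple bond in the alkyne, is a double bond in each product. The ring bonds C7-N6, N3-C4, C7-N10 and N1-C4 drop to single bonds, and N6-N3 and N10-N1 rise to double bonds. Each product is a bicyclic adduct with C4 and C7 as bridgeheads, linked by three bridges of two atoms each: N1 and N10, N3 and N6, C5 and C9.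

No lower barrier is named where the two lie within 1.0 kcal/mol; the geometries come from B3LYP-D3(BJ)/def2-SVP for both levels; all barriers here are electronic energies in the gas phase; both members' barriers are counted from the separated molecules.

At B3LYP-D3(BJ)/def2-SVP, the tert-butyl member has a barrier of 18.9 kcal/mol and the trimethylsilyl member one of 14.6 kcal/mol; between the two lies a gap of 4.3 kcal/mol, the trimethylsilyl member being the lower.

The tert-butyl member comes to a barrier of 21.8 kcal/mol at B3LYP-D3(BJ)/def2-TZVP, the trimethylsilyl member to one of 17.4 kcal/mol: the two lie 4.4 kcal/mol apart, and the trimethylsilyl member has the lower barrier.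

The tert-butyl member's barrier moves by +2.9 kcal/mol from B3LYP-D3(BJ)/def2-SVP to B3LYP-D3(BJ)/def2-TZVP, the trimethylsilyl member's by +2.8 kcal/mol; with its sign, as the trimethylsilyl member's barrier less the tert-butyl member's, the gap reads -4.3 kcal/mol and then -4.4 kcal/mol: a move of 0.1 kcal/mol.

Across 50 counted pairs of 50 reactions in this class, the same change of level moves a barrier by 2.9 kcal/mol in the median and a pair's gap by 0.4 kcal/mol, sizes without sign; eight of ten gaps move by 0.9 kcal/mol or less; of the 22 pairs whose gap is called at B3LYP-D3(BJ)/def2-SVP, the order at B3LYP-D3(BJ)/def2-TZVP is the same in 17, the reverse in none and too close to call in 5; this pair is among those counted.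

With a further pair of the class in view, the gap at B3LYP-D3(BJ)/def2-SVP carries over to B3LYP-D3(BJ)/def2-TZVP as it is, within 0.9 kcal/mol in eight cases of ten; a barrier by itself moves by 2.9 kcal/mol in the median, at least twice as far as a gap (0.4 kcal/mol); none of these numbers says how accurate either level is.

This pair's gap moves by 0.1 kcal/mol, within the allowance of 0.9 kcal/mol; and the order stands: the lower barrier is the trimethylsilyl member's at B3LYP-D3(BJ)/def2-SVP and at B3LYP-D3(BJ)/def2-TZVP.

How often such an estimate holds was counted on some computed cases of the class; for further cases it may hold less often.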